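`CC[S@:5](=O)CC(=O)OC.C[C:6](=[O:4])[O:8][OH:1]`

Three groups sit on the sulfur S5 in the reaction as drawn, `CC[S@:5](=O)CC(=O)OC.C[C:6](=[O:4])[O:8][OH:1]>>CC[S@:5](=O)(CC(=O)OC)=[O:1].C[C:6]([OH:4])=[O:8]`: an ethyl group, a doubly bonded oxygen, and a methylene group that carries a methyl ester. That molecule is the sulfoxide `CC[S@](=O)CC(=O)OC`. Its partner is the peracid `C[C:6](=[O:4])[O:8][OH:1]`, in which C6 bears a methyl group and the doubly bonded O4, and is joined through O8 to O1, and O1 carries H1. On the right stand the sulfone `CCS(=O)(=O)CC(=O)OC` and acetic acid `CC(=O)O`.

As drawn, from left to right, this step is an oxidation of a sulfoxide to a sulfone by a peracid.

Which bonds form and which break between the named atoms? Two bonds form and two break. S5-O1 forms, so O1 moves from the peracid to the sulfur and stands there as a further doubly bonded oxygen. O1-O8 breaks, and this is the peroxide link of the peracid. O1-H1 breaks as well, and H1-O4 forms, so H1 comes to rest on the oxygen that is the carbonyl oxygen of the peracid.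

What happens at C6? This carbon keeps its methyl group and stays bonded to both O4 and O8 from one side of the drawing to the other. The double bond changes place: O8-C6 rises to a double bond and C6-O4 drops to a single bond. The oxygen that held the peroxide link thus becomes the carbonyl oxygen of acetic acid, and the oxygen that was the carbonyl oxygen becomes its hydroxyl oxygen.

Which atoms take part, and which only stand beside them? Six atoms take part: S5, O1, O8, C6, O4 and H1. Beside them, the sulfur keeps its ethyl group, its first oxygen and its methylene group, and the methylene carbon stands between S5 and the carbonyl carbon of the ester. The ester group and the ethyl group look the same on both sides of the drawing, and so does the methyl group on C6.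

Energies are electronic, at B3LYP-D3(BJ)/def2-SVP in the gas phase, counted from the complex of the two partners; how far a bond has come means the share made of its change in Wiberg bond order between the path's two ends.

14.9 kcal/mol up to the saddle point, -64.0 kcal/mol from end to end of the path.

The saddle point in numbers: S5-O1 2.11 Å (bond order 0.34), H1-O4 1.65 Å (bond order 0.15), O1-H1 1.01 Å (bond order 0.71) and O1-O8 1.80 Å (bond order 0.52).

25%: so far, on the mean, the four forming and breaking bonds have come at the saddle point; over 47 steps of the class, computed alike, the median is 24%, and the middle eight tenths run from 21% to 26%: this step lies at the upper edge of that span, within a point of its end.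

Halved at the median of their reaction energies, -64.1 kcal/mol, these steps show a median of 23% at the saddle points of the more downhill half and of 25% in the other half: 2 points apart, the more downhill half the less far along, but step by step the tie is weak (a correlation of +0.46 between reaction energy and progress; under +0.50): in this class the two halves do not part clearly; this step is of the less downhill half.

Beside two other classes computed alike, from the most downhill on, each with its median reaction energy and the median of how far the bonds have come at its saddle points: this step's own class, 47 steps: -64.1 kcal/mol, 24%; 337 steps of the kind a retro-Diels-Alder loss of dinitrogen from a 3,6-dihydropyridazine to a diene: -31.5 kcal/mol, 39%; 79 steps of the kind a 1,3-dipolar cycloaddition of nitrous oxide to an alkene: +0.9 kcal/mol, 42%.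

Eight of ten or more of the steps of this step's class keep within 3 points of its median; allow for as much on a next step of the class. Oxidised sulfur needs a larger basis than def2-SVP. This step's reaction energy is better taken from ωB97M-V/def2-TZVP, which on the same geometries gives -78.3 kcal/mol. At ωB97M-V/def2-TZVP the median reaction energy for this step's class would be about -78 kcal/mol in place of -64.1 kcal/mol. At ωB97M-V/def2-TZVP the median reaction energy for the 1,3-dipolar cycloaddition of nitrous oxide to an alkene would be about -5 kcal/mol in place of +0.9 kcal/mol, so over half of the steps counted for it are downhill, not uphill.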